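`CCC(=O)[C:7]1=[CH:2][O:6][C:5]1(C)C>>CCC(=O)[C:7]([CH:2]=[O:6])=[C:5](C)C`

`COC(=O)C[C:7]1=[CH:2][O:6][C:5]1(C)C>>COC(=O)C[C:7]([CH:2]=[O:6])=[C:5](C)C`

The two reactions drawn here belong to one class: read from left to right, each is a four-electron ring opening of a 2H-oxete.

The propanoyl member and the (methoxycarbonyl)methyl member start from the same four-membered ring, made up of C7, C2, O6 and C5. C5 is the saturated ring carbon and carries two methyl groups. C2 carries one hydrogen and is joined to C7 by the ring double bond, and O6 links C2 to C5. The bond changes are the same in both reactions. O6-C5 breaks and no new bond forms, so the ring opens to a chain. C2-C7 drops to a single bond. O6-C2 rises to a double bond, and C2 and O6 end up as an aldehyde group. C7-C5 rises to a double bond, and C5 keeps its two methyl groups. The one group that is changed sits on C7, the ring carbon bonded to C5 and C2. C7 is next to the breaking bond and is neither of its two atoms. In the propanoyl member, the ketone carbonyl carbon of the group is bonded directly to C7. In the (methoxycarbonyl)methyl member, C7 bears a methylene group that carries a methyl ester. Each product keeps its group on C7, beside the aldehyde group.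

All barriers here are electronic energies in the gas phase; both members' barriers are counted from the reactant at its lowest located minimum; each structure is the one optimised at B3LYP-D3(BJ)/def2-SVP, whatever the level of its energy; which barrier is the lower is said only for gaps over 1.0 kcal/mol.

For the propanoyl member the barrier at B3LYP-D3(BJ)/def2-SVP is 19.7 kcal/mol, for the (methoxycarbonyl)methyl member it is 24.8 kcal/mol; the gap is 5.1 kcal/mol, and the lower barrier is the propanoyl member's.

At ωB97M-V/def2-TZVP one finds a barrier of 23.5 kcal/mol for the propanoyl member and of 28.8 kcal/mol for the (methoxycarbonyl)methyl member: the propanoyl member has the lower barrier, by 5.3 kcal/mol.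

Set against B3LYP-D3(BJ)/def2-SVP, ωB97M-V/def2-TZVP moves the propanoyl member's barrier by +3.8 kcal/mol and the (methoxycarbonyl)methyl member's by +4.0 kcal/mol; taken as the (methoxycarbonyl)methyl member's barrier less the propanoyl member's, the gap is +5.1 kcal/mol at B3LYP-D3(BJ)/def2-SVP and +5.3 kcal/mol at ωB97M-V/def2-TZVP, a move of 0.2 kcal/mol.

Over 368 counted pairs, made of 264 reactions of this class, a single barrier moves by a median of 3.5 kcal/mol, the gap of a pair by a median of 0.3 kcal/mol, signs left aside; eight of ten gaps stay within 1.5 kcal/mol; of the 296 pairs whose gap is called at B3LYP-D3(BJ)/def2-SVP, the order at ωB97M-V/def2-TZVP is the same in 279, the reverse in none and too close to call in 17; this pair is one of those counted.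

When a further pair of the class is taken up, carry the gap over from B3LYP-D3(BJ)/def2-SVP to ωB97M-V/def2-TZVP unchanged and allow 1.5 kcal/mol, which covers eight cases of ten; a barrier by itself moves by 3.5 kcal/mol in the median, at least twice as far as a gap (0.3 kcal/mol); none of these numbers says how accurate either level is.

With 0.2 kcal/mol, the move of this pair's gap lies within the allowance of 1.5 kcal/mol; and the order stands: the lower barrier is the propanoyl member's at B3LYP-D3(BJ)/def2-SVP and at ωB97M-V/def2-TZVP.

How often such an estimate holds was counted on some computed cases of the class; for further cases it may hold less often.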